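In the drawing `C[N+:5](C)([CH2-:8])[CH2:2][CH2:9]C(F)(F)F>>C[N:5](C)[CH3:8].FC(F)(F)[CH:9]=[CH2:2]`, the nitrogen N5 has a formal positive charge and carries four carbons: two methyl groups, the methylene end C8 with a formal negative charge, and the methylene carbon C2. C2 is joined to C9, and C9 bears the trifluoromethyl group and two hydrogens, one of them named H9. The reacting atoms lie in a chain that runs from C8 through N5 and C2 to C9, with H9 at its end.

The step drawn here, read from left to right, is an alpha',beta elimination of a free ammonium ylide over five centres, the ylide carbon taking the beta hydrogen, giving an alkene and a tertiary amine.

Three drawn bonds change in this one step. The H9-C9 bond breaks and the H9-C8 bond forms, which hands H9 from C9 to the negatively charged carbon. The C2-N5 bond breaks, and this detaches the nitrogen from the carbon chain. In the amine `C[N:5](C)[CH3:8]`, N5 is neutral and C8 has become a third methyl group on it, with the former H9 as its new hydrogen. In the alkene `[CH2:2]=[CH:9]C(F)(F)F`, the new double bond joins C9 and C2, and C2 is now a terminal methylene end.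

Geometries from B3LYP-D3(BJ)/def2-SVP; on them electronic energies in the gas phase, barriers from the reactant at its lowest located minimum. The barrier of this step: 2.4 kcal/mol at B3LYP-D3(BJ)/def2-SVP; 8.3 kcal/mol at ωB97M-V/def2-TZVP; the move, +5.9 kcal/mol. In its class the 35 steps computed alike have a median move of +9.1 kcal/mol; eight of ten are found in the span from +6.4 kcal/mol to +10.0 kcal/mol: this step lies under the lower end of that span. The rule to carry over to a next step of this class computed alike: barrier at B3LYP-D3(BJ)/def2-SVP plus the class's median gives the barrier at ωB97M-V/def2-TZVP, within 2.7 kcal/mol for eight of ten or more of the steps counted. By themselves this step's two barriers differ by 5.9 kcal/mol; the sum with the median, 11.5 kcal/mol, is 3.2 kcal/mol off, outside the allowance. The 35 steps counted include this step.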